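The structures come first: `c1ccc(/[C:6]([CH3:1])=[CH:2]/[CH:8]=[O:5])nc1>>c1ccc([C:6](=[CH2:1])/[CH:2]=[CH:8]\[OH:5])nc1`. The forecaster thought at once of a hydrogen shuttling inside one molecule, with H1 bridging the methyl carbon C1 and the carbonyl oxygen O5. As drawn, from left to right, this step is a [1,5] sigmatropic shift of hydrogen from a methyl group, cis to the carbonyl group, to the oxygen of an enone or enal, giving a dienol.

What can be read off the drawing alone? C6 carries the pyridine ring and the methyl carbon C1, and it is double-bonded to C2. C2 is joined to C8, and C8 is the aldehyde carbon that holds O5. As drawn, H1-C1 breaks and H1-O5 forms. In the same step C1-C6 rises to a double bond, C6-C2 drops to a single bond, C2-C8 rises to a double bond and C8-O5 drops to a single bond. What has to be known beyond that? Three things: how high the barrier is, how long the two bonds to H1 are at the saddle point, and where along the path that saddle point lies.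

The forecaster judged the methyl group to be the hard part. It mistook the H1-C1 bond, which is in fact allylic and so activated, for a strong and unactivated one, and reasoned that this would weigh on the barrier. The forecaster also reasoned that oxygen would be a good landing place for the hydrogen, which should ease the climb somewhat. It expected the pyridine ring on C6 to help the transition state a little through conjugation. The forecaster thought the product would give up a strong carbonyl group for an enol, so the step should be uphill. From that the forecaster concluded that the hydrogen would already sit closer to O5 than to C1 at the saddle point, which would make the transition state late. It expected the H1-C1 distance to be stretched past a normal bond. It guessed one firm figure for each of the two distances and one for the barrier.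

Now the calculation, one question at a time. How far has H1 moved away from C1? The path opens with an H1-C1 distance of 1.10 Å at the reactant end of the path and reaches an H1-C1 distance of 1.39 Å at the transition state. The forecast of 1.40 Å for H1-C1 was 0.01 Å too long, which counts as a hit.

And how close has H1 come to O5? The computed geometries have an H1-O5 distance of 0.97 Å at the product end of the path and an H1-O5 distance of 1.25 Å at the transition state. The forecast of 1.25 Å for H1-O5 was exactly right, which counts as a hit.

What terms does an energy need? Throughout, the level is B3LYP-D3(BJ)/def2-TZVP//B3LYP-D3(BJ)/def2-SVP in the gas phase, the energies are given in electronic energy and a barrier is counted from the reactant at its lowest located minimum, unless something else is named. What does the whole step cost? Product and reactant stand apart by a reaction energy of 4.0 kcal/mol at B3LYP-D3(BJ)/def2-TZVP//B3LYP-D3(BJ)/def2-SVP in the gas phase, in electronic energy, between the reactant and the product, each at its lowest located minimum.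

How high is the climb, and does the surrounding medium touch it? At B3LYP-D3(BJ)/def2-SVP, in electronic energy, the SMD (solvation model based on density) continuum model of acetonitrile in place of the gas phase moves the barrier, counted from the reactant at its lowest located minimum, by 0.2 kcal/mol: the two values count as about the same. At B3LYP-D3(BJ)/def2-SVP, in electronic energy, the SMD (solvation model based on density) continuum model of toluene in place of the gas phase moves the barrier, counted from the reactant at its lowest located minimum, by 0.3 kcal/mol: the two values count as about the same. And does the choice of method touch it? On the geometries optimised at B3LYP-D3(BJ)/def2-SVP, the saddle point's and those of the minima on both sides, the barrier in electronic energy above the reactant at its lowest located minimum in the gas phase comes to 28.7 kcal/mol at B3LYP-D3(BJ)/def2-SVP, 30.2 kcal/mol at M06-2X/6-311+G(d,p), 27.0 kcal/mol at PBE0-D3(BJ)/def2-SVP, 30.6 kcal/mol at ωB97X-D/def2-SVP and 29.1 kcal/mol at B3LYP-D3(BJ)/def2-TZVP. The blind forecast of 32.0 kcal/mol for the barrier in electronic energy above the reactant at its lowest located minimum at B3LYP-D3(BJ)/def2-TZVP//B3LYP-D3(BJ)/def2-SVP in the gas phase was 2.9 kcal/mol too high.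

That leaves the third question, and it needs a measure of its own. Here by bond order is meant the Wiberg bond order in the IAO basis, by charge the IAO charge, at B3LYP-D3(BJ)/def2-SVP. Along the chain, the saddle point has a C1-C6 bond order of 1.37 at the transition state and a C2-C8 bond order of 1.42. Beside these stand a C6-C2 bond order of 1.33 and a C8-O5 bond order of 1.43. What of the two bonds to H1? The calculation has an H1-C1 bond order of 0.43 and an H1-O5 bond order of 0.42.

Do the charges on the three atoms of the transfer tell anything further? H1 carries a charge of 0.15 e on H1 at the reactant end of the path and a charge of 0.26 e on H1 at the transition state. C1 carries a charge of -0.40 e on C1 at the reactant end of the path and a charge of -0.44 e on C1 at the transition state. O5 carries a charge of -0.39 e on O5 at the reactant end of the path and a charge of -0.41 e on O5 at the transition state.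

How far has each bond to H1 come, measured against its whole change? H1-C1 stands at 56% of its change in bond order. H1-O5 stands at 51% of its change in bond order. On average the two forming and breaking bonds stand at 53% of their change in bond order. Set side by side, what do the two show? At the transition state, H1-C1 and H1-O5 are about equally far along. Does the path fall into parts? Along the path the bonds change in one stage. And where on the path does the saddle point lie? The blind forecast that the transition state would be late does not hold: the saddle point is central.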